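`Br[C:6]#[N+:9][O-:3].C/[CH:1]=[CH:4]\c1cccc(C(F)(F)F)c1`

Let me read what is drawn. A bromine sits on C6. C6 is bonded to N9, and N9 to O3, so the reacting end of this molecule is a chain of three atoms with bromine as its one substituent. N9 carries a formal plus charge and O3 a formal minus charge. O3 has no other substituent.

Now the other molecule. C1 and C4 are joined by a double bond. C1 carries a methyl group and one hydrogen. C4 carries one hydrogen and a benzene ring, and that ring has a trifluoromethyl group in the meta position. So each alkene carbon bears one group.

I write the step down: `Br[C:6]#[N+:9][O-:3].C/[CH:1]=[CH:4]\c1cccc(C(F)(F)F)c1>>C[C@@H:1]1[C:6](Br)=[N:9][O:3][C@@H:4]1c1cccc(C(F)(F)F)c1`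

The step drawn here, read from left to right, is a 1,3-dipolar cycloaddition of a nitrile oxide to an alkene.

I read the right-hand side. C6 is now bonded to C1, and O3 is bonded to C4. So two bonds form, C6-C1 and O3-C4. The new ring has five atoms: C1, C6, N9, O3 and C4. C1-C4 drops to a single bond. C6-N9 is drawn triple on the left and double on the right. Bromine stays on C6, the methyl group stays on C1, and the benzene ring stays on C4.

That is all the drawing gives me. I need energies and bond orders now, so I turn to the calculation. What follows is electronic energy at B3LYP-D3(BJ)/def2-SVP in the gas phase, with each barrier counted from the complex of the two partners, wherever nothing else is named. Bond orders are Wiberg bond orders in the IAO basis. The path has a single stage.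

Where does the transition state lie? The transition state comes at 26% of the stretch of the path in which the bonds change.

How high does it stand? The calculation finds a barrier that comes to 14.4 kcal/mol above the complex of the two partners, in electronic energy at B3LYP-D3(BJ)/def2-SVP in the gas phase. Beside it stands a barrier that comes to 17.6 kcal/mol above the complex of the two partners, in electronic energy at ωB97M-V/def2-TZVP//B3LYP-D3(BJ)/def2-SVP in the gas phase.

How far have the two forming bonds come there? The two forming bonds have made 23% of their change in bond order at the transition state, on average: by that measure (under 40% early, over 60% late) it is early; where it lies on the way, in per cent of the stretch, is another measure.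

I commit to two pairs of atoms now: C6 with C1, and O3 with C4. 25% into the stretch of the path in which the bonds change, the electronic energy at B3LYP-D3(BJ)/def2-SVP in the gas phase stands at 14.4 kcal/mol above the complex of the two partners; C6-C1 is 2.28 Å long (bond order 0.25), O3-C4 is 2.46 Å long (0.16).

I keep my eyes on C6-C1 and O3-C4 and go on along the path. 77% into that stretch the energy stands at -15.2 kcal/mol; C6-C1 is 1.61 Å long (bond order 0.92), O3-C4 is 1.94 Å long (0.64).

The path goes on beyond the point at 77% of that stretch: the energy there is still 25.5 kcal/mol above the minimum at the product end of the path. The calculation gives a reaction energy that comes to -40.7 kcal/mol between the minima at the two ends of the path, in electronic energy at B3LYP-D3(BJ)/def2-SVP in the gas phase. On the same geometries the more reliable ωB97M-V/def2-TZVP gives this step a reaction energy of -51.1 kcal/mol.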